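Start with the groups on and next to the reacting atoms in `CCC[C:9]([CH:6]=[CH2:1])=[CH2:8].N#C[C:7]#[CH:3]>>CCC[C:9]1=[CH:6][CH2:1][CH:3]=[C:7](C#N)[CH2:8]1`. As drawn, from left to right, this step is a Diels-Alder reaction with an alkyne as the dienophile.

The diene `[CH2:1]=[CH:6][C:9](=[CH2:8])CCC` carries a propyl group on C9, an inner carbon of the diene, right beside the methylene end C8. Its other inner carbon, C6, bears one hydrogen and stands beside the other methylene end, C1. The alkyne `[CH:3]#[C:7]C#N` has a cyano group on C7 and one hydrogen on its terminal carbon, C3. The product `CCC[C:9]1=[CH:6][CH2:1][CH:3]=[C:7](C#N)[CH2:8]1` is a six-membered carbon ring with two double bonds. Two new carbon-carbon bonds appear on the product side: C1-C3 forms between a methylene end and the hydrogen-bearing alkyne carbon, and C8-C7 forms between the other methylene end and the carbon with the cyano group. No atom leaves its partner: C1-C6 and C9-C8 each drop to a single bond, C6-C9 rises to a double bond, and C3-C7 drops to a double bond. In the ring, the methylene carbons C1 and C8 separate the two double bonds, and C8 lies between the propyl-bearing C9 and the cyano-bearing C7.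

All energies are electronic energies in the gas phase; the two levels differ in how the energy is computed, not in the structures: the geometries are those of B3LYP-D3(BJ)/def2-SVP; each reaction energy is taken between the separate, relaxed molecules of the two sides. This step's reaction energy reads -63.9 kcal/mol at B3LYP/def2-SVP and -69.8 kcal/mol at B3LYP-D3(BJ)/def2-SVP: a shift of -5.9 kcal/mol. For this class (393 counted steps), the shift has its median at -9.3 kcal/mol; -11.8 kcal/mol to -7.0 kcal/mol holds eight of ten; this step, one of those counted, lies over that span. With a further step of this class in hand, the class's rule gives that step's reaction energy at B3LYP-D3(BJ)/def2-SVP as the one at B3LYP/def2-SVP less 9.3 kcal/mol, allowing 2.5 kcal/mol, as far as that span reaches from the median; such a margin covers the move from one level to the other and says nothing of the error left at the second. For this step the rule yields -63.9 kcal/mol less 9.3 kcal/mol, that is -73.2 kcal/mol; the value computed at B3LYP-D3(BJ)/def2-SVP is -69.8 kcal/mol, a gap of 3.4 kcal/mol, outside the margin; without the median shift the two values lie 5.9 kcal/mol apart.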